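`C[N:5]=[N+:4]=[N-:2].C[C:1](C)=[CH2:6]`

The bond N5-C6 forms and the bond N2-C1 forms, while N5-N4 drops to a single bond and C6-C1 drops to a single bond, all in the same step. The whole reaction is drawn as `C[N:5]=[N+:4]=[N-:2].C[C:1](C)=[CH2:6]>>C[N:5]1[N:4]=[N:2][C:1](C)(C)[CH2:6]1`. One reactant is methyl azide, `C[N:5]=[N+:4]=[N-:2]`, a chain of three nitrogen atoms in the sequence N5, N4, N2. The methyl group sits on N5, which is formally neutral; N4 bears a formal positive charge, and N2, at the other end of the chain, bears a formal negative charge and carries no substituent. N4 and N2 are joined by a double bond as drawn. The other reactant is isobutene, `C[C:1](C)=[CH2:6]`, whose two alkene carbons differ in their substituents. C1 carries two methyl groups and no hydrogen, and C6 is a methylene end with two hydrogens and no carbon substituent. Each reacting atom of the azide thus has a partner at one end of the alkene: the nitrogen with the methyl group is paired with the methylene carbon, and the unsubstituted nitrogen with the carbon that holds both methyl groups. The product is `C[N:5]1[N:4]=[N:2][C:1](C)(C)[CH2:6]1`, a neutral molecule with a five-membered ring, and no atom of either reactant is lost on the way to it. Going around the ring, the atoms stand in the sequence N5, N4, N2, C1, C6, and C6 closes back onto N5. The methyl group from the azide stays on N5, now a ring nitrogen with three single bonds. A double bond joins N4 and N2 in the ring. Both methyl groups from the alkene stay on C1, which is now a ring carbon with four single bonds and lies next to N2. C6 remains a methylene group, now in the ring between C1 and N5.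

46 reactions that we have computed ourselves make up a card of this reaction's class: each, as drawn, a 1,3-dipolar cycloaddition of an azide to an alkene, each with a path that joins its two ends; all of them are computed here along the path that bonds the substituted carbon of the alkene to the terminal nitrogen of the azide, and pair an azide with a 1,1-disubstituted alkene. A barrier counts from the separated molecules; all energies are electronic, at ωB97M-V/def2-TZVP//B3LYP-D3(BJ)/def2-SVP in the gas phase. Eight of ten barriers of the card lie between 15.7 kcal/mol and 22.0 kcal/mol; the median is 19.2 kcal/mol. As an estimate for a member left out, the median of the others has a mean absolute error of 2.5 kcal/mol; for 33% of the members it lies within two kcal/mol. For this reaction the estimate, the median of the other members, is 19.2 kcal/mol. Calculated, the barrier is 21.9 kcal/mol. Against the card's middle eight tenths this barrier lies at the span's upper edge. The estimate missed by 2.7 kcal/mol, too low; that is about as large as the card's mean error of 2.5 kcal/mol. At the saddle point, for N5-C6 eight of ten of the card's reactions have 2.02 Å to 2.18 Å, the card estimates 2.12 Å, and the calculation gives 2.16 Å; for N2-C1 eight of ten of the card's reactions have 2.14 Å to 2.28 Å, the card estimates 2.19 Å, and the calculation gives 2.18 Å. As judged by how far its bonds have changed, the saddle point is early.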